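What sits on the reacting atoms? In `[CH2:7]=[CH:5][C:9](=[CH2:8])C(C)=O` an acetyl group stands on C9, the carbon that also carries the vinyl arm C5-C7 and the methylene end C8. In `[O:2]=[CH:4]C(F)F` a difluoromethyl group stands on the aldehyde carbon C4, which is double-bonded to O2. The reaction as drawn is `CC(=O)[C:9]([CH:5]=[CH2:7])=[CH2:8].FC(F)[CH:4]=[O:2]>>CC(=O)[C:9]1=[CH:5][CH2:7][C@@H:4](C(F)F)[O:2][CH2:8]1`.

Which bonds change? Two bonds form, C7-C4 and C8-O2, and the product holds a ring of six atoms with O2 in it. C5-C9 rises to a double bond. C7-C5, C9-C8 and C4-O2 each drop to a single bond. The step drawn here, read from left to right, is a hetero-Diels-Alder reaction of a diene with a heterodienophile.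

How high should the barrier be? The forecaster reasoned that the difluoromethyl group would make C4 a better electrophile and pull the barrier down. It reasoned that the acetyl group on C9 would partly cancel this gain. The forecaster thought that the strong carbonyl pi bond and the s-cis shape demanded of the diene would hold the barrier up. For the reaction energy, the forecaster reasoned that two pi bonds would be traded for two sigma bonds. It argued that the strong carbon-oxygen double bond would leave the step less exothermic than the cycloaddition of an alkene.

What does the saddle point cost? The setting, unless another is named: electronic energy, ωB97M-V/def2-TZVP//B3LYP-D3(BJ)/def2-SVP, the gas phase, with a barrier measured from the separated molecules. The calculation finds a 15.1 kcal/mol barrier at ωB97M-V/def2-TZVP//B3LYP-D3(BJ)/def2-SVP in the gas phase, in electronic energy, above the separated molecules. The blind forecast of 23.0 kcal/mol for the barrier in electronic energy above the separated molecules at ωB97M-V/def2-TZVP//B3LYP-D3(BJ)/def2-SVP in the gas phase turned out 7.9 kcal/mol too high.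

What happens to that number as the kind of energy changes? Zero-point energy is the energy of vibration that every molecule keeps in its lowest vibrational state. With this term in place the climb stands at a 17.1 kcal/mol barrier at ωB97M-V/def2-TZVP//B3LYP-D3(BJ)/def2-SVP in the gas phase, in electronic energy with zero-point energy, above the separated molecules. Enthalpy comes next, with a 16.1 kcal/mol barrier at ωB97M-V/def2-TZVP//B3LYP-D3(BJ)/def2-SVP in the gas phase, in enthalpy, above the separated molecules. Free energy then brings a 31.0 kcal/mol barrier at ωB97M-V/def2-TZVP//B3LYP-D3(BJ)/def2-SVP in the gas phase, in free energy (harmonic, 1 atm), above the separated molecules. With the low modes treated after Grimme, the climb stands at a 31.3 kcal/mol barrier at ωB97M-V/def2-TZVP//B3LYP-D3(BJ)/def2-SVP in the gas phase, in free energy (low modes after Grimme, 1 atm), above the separated molecules. The other standard state brings a 29.1 kcal/mol barrier at ωB97M-V/def2-TZVP//B3LYP-D3(BJ)/def2-SVP in the gas phase, in free energy (harmonic, 1 M), above the separated molecules. With the low modes after Grimme it brings a 29.4 kcal/mol barrier at ωB97M-V/def2-TZVP//B3LYP-D3(BJ)/def2-SVP in the gas phase, in free energy (low modes after Grimme, 1 M), above the separated molecules.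

Where does the count begin? A second starting point is the complex of the two partners, and from it comes an 18.9 kcal/mol barrier at ωB97M-V/def2-TZVP//B3LYP-D3(BJ)/def2-SVP in the gas phase, in electronic energy, above the complex of the two partners. From that complex the free-energy count stands at a 23.2 kcal/mol barrier at ωB97M-V/def2-TZVP//B3LYP-D3(BJ)/def2-SVP in the gas phase, in free energy (harmonic, 1 M), above the complex of the two partners. Counted from the complex of the two partners the barrier in electronic energy at B3LYP-D3(BJ)/def2-SVP in the gas phase is 6.4 kcal/mol higher than counted from the separated molecules. Keep basis-set superposition in mind: with a double-zeta basis, partners that sit close use each other's basis functions, so the complex and the saddle point both come out a few kcal/mol too low relative to the separated molecules.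

Where does the step lead? The path has a -31.5 kcal/mol reaction energy at ωB97M-V/def2-TZVP//B3LYP-D3(BJ)/def2-SVP in the gas phase, in electronic energy, between the minima at the two ends of the path. The geometry method has a -30.3 kcal/mol reaction energy at B3LYP-D3(BJ)/def2-SVP in the gas phase, in electronic energy, between the minima at the two ends of the path. The separated molecules show a -39.0 kcal/mol reaction energy at ωB97M-V/def2-TZVP//B3LYP-D3(BJ)/def2-SVP in the gas phase, in electronic energy, between the separate, relaxed molecules of the two sides. The blind forecast of -20.0 kcal/mol for the reaction energy in electronic energy between the separate, relaxed molecules of the two sides at ωB97M-V/def2-TZVP//B3LYP-D3(BJ)/def2-SVP in the gas phase turned out 19.0 kcal/mol too high.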